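Before any energy, ask what the drawing alone can vouch for: `FC(F)(F)/[CH:8]=[CH:9]/[CH:7]=[CH2:4].O=C1C=C(F)C(=O)[CH:5]=[CH:2]1>>O=C1C=C(F)C(=O)[C@H:5]2[CH2:4][CH:7]=[CH:9][C@@H:8](C(F)(F)F)[C@@H:2]12`. On the left, the trifluoromethyl group sits on C8, one end of the four-carbon chain C8, C9, C7, C4, and the other end, C4, is a methylene end. In the other reactant, C5 and C2 are the two carbons of a double bond in a six-membered ring. Each of them carries one hydrogen and is bonded to a carbonyl carbon. The fluorine sits on neither reacting atom: its carbon is bonded to the carbonyl carbon that C5 carries.

The step drawn here, read from left to right, is a Diels-Alder reaction.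

What has to change? Two bonds form, C4-C5 and C8-C2. C4-C7, C9-C8 and C5-C2 each drop to a single bond, and C7-C9 rises to a double bond. At the saddle point the reacting atoms form a ring of six atoms, and its shape is endo. That saddle point and the minima on both sides were optimised at B3LYP-D3(BJ)/def2-SVP, and every other level here is a single point on those geometries.

Two things remain open. How high is the barrier at the geometry's own level? And what does each other level give for that saddle point?

The setting, unless another is named: electronic energy, B3LYP-D3(BJ)/def2-SVP, the gas phase; a barrier is measured from the separated molecules. The calculation arrives at a barrier in electronic energy above the separated molecules at B3LYP-D3(BJ)/def2-SVP in the gas phase that comes to 8.3 kcal/mol.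

A sceptic asks next for the levels that keep the basis set of the geometry's own level. One of them yields a barrier in electronic energy above the separated molecules at B3LYP/def2-SVP//B3LYP-D3(BJ)/def2-SVP in the gas phase that comes to 21.8 kcal/mol. The other yields a barrier in electronic energy above the separated molecules at PBE0-D3(BJ)/def2-SVP//B3LYP-D3(BJ)/def2-SVP in the gas phase that comes to 6.2 kcal/mol. What about the levels that keep its functional and take another basis set? Here the calculation brings a barrier in electronic energy above the separated molecules at B3LYP-D3(BJ)/6-31G(d)//B3LYP-D3(BJ)/def2-SVP in the gas phase that comes to 7.9 kcal/mol. The remaining level brings a barrier in electronic energy above the separated molecules at B3LYP-D3(BJ)/def2-TZVP//B3LYP-D3(BJ)/def2-SVP in the gas phase that comes to 14.1 kcal/mol.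

What separates the two sides of the step? The geometry's own level has a -42.2 kcal/mol reaction energy in electronic energy between the separate, relaxed molecules of the two sides at B3LYP-D3(BJ)/def2-SVP in the gas phase. The two levels with its basis set have a -30.5 kcal/mol reaction energy in electronic energy between the separate, relaxed molecules of the two sides at B3LYP/def2-SVP//B3LYP-D3(BJ)/def2-SVP in the gas phase and a -52.5 kcal/mol reaction energy in electronic energy between the separate, relaxed molecules of the two sides at PBE0-D3(BJ)/def2-SVP//B3LYP-D3(BJ)/def2-SVP in the gas phase. The two with another basis set have a -40.9 kcal/mol reaction energy in electronic energy between the separate, relaxed molecules of the two sides at B3LYP-D3(BJ)/6-31G(d)//B3LYP-D3(BJ)/def2-SVP in the gas phase and a -30.9 kcal/mol reaction energy in electronic energy between the separate, relaxed molecules of the two sides at B3LYP-D3(BJ)/def2-TZVP//B3LYP-D3(BJ)/def2-SVP in the gas phase.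

How far, then, and in which direction, does each barrier stand from the geometry's own? Take the levels in the same order. In electronic energy in the gas phase, the change from B3LYP-D3(BJ)/def2-SVP to B3LYP/def2-SVP//B3LYP-D3(BJ)/def2-SVP raises the barrier, counted from the separated molecules, by 13.5 kcal/mol. For the next one, in electronic energy in the gas phase, the change from B3LYP-D3(BJ)/def2-SVP to PBE0-D3(BJ)/def2-SVP//B3LYP-D3(BJ)/def2-SVP lowers the barrier, counted from the separated molecules, by 2.1 kcal/mol. Turning to the basis sets, in electronic energy in the gas phase, the change from B3LYP-D3(BJ)/def2-SVP to B3LYP-D3(BJ)/6-31G(d)//B3LYP-D3(BJ)/def2-SVP moves the barrier, counted from the separated molecules, by 0.4 kcal/mol, which counts as about the same. Last of all, in electronic energy in the gas phase, the change from B3LYP-D3(BJ)/def2-SVP to B3LYP-D3(BJ)/def2-TZVP//B3LYP-D3(BJ)/def2-SVP raises the barrier, counted from the separated molecules, by 5.8 kcal/mol. Outside that comparison, ωB97M-V/def2-TZVP, which benchmarks usually find more accurate, gives this step a barrier of 15.9 kcal/mol and a reaction energy of -42.4 kcal/mol on the same geometries.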